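Read as drawn, this case is one group on one atom of a diene. The trifluoromethyl member runs as `FC(F)(F)[C:5]([CH:8]=[CH2:4])=[CH2:7].c1cc(C[CH:1]=[O:9])ccn1>>FC(F)(F)[C:5]1=[CH:8][CH2:4][C@H:1](Cc2ccncc2)[O:9][CH2:7]1`. The methyl member starts from the diene `[CH2:4]=[CH:8][C:5](=[CH2:7])C` and the same aldehyde, `[O:9]=[CH:1]Cc1ccncc1`, and differs in nothing else. In both members two bonds form, C4-C1 and C7-O9. C1-O9, C4-C8 and C5-C7 drop to single bonds, and C8-C5 rises to a double bond. The product ring has six members, with O9 in it. The varied group stands on C5, which forms no new bond to another atom. C5 is bonded to C7, one end of the diene, and reaches the other end, C4, through C8. C1 carries a pyridine ring through a methylene link in both members.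

The forecaster reasoned that the filled orbital of the diene would meet the empty orbital of the carbonyl, with C4 acting as the nucleophilic carbon toward C1. The forecaster thought the barrier would then depend on the electron density at C4. The forecaster argued that the methyl group would raise the filled orbital and push density toward C4, but was probably mistaken about C4, since a methyl group on C5 pushes density mainly toward C7. On the forecaster's premise, the trifluoromethyl group should lower that orbital and pull density away from C4, which should raise the barrier. The forecaster expected the methyl member to have the lower barrier by a clear gap.

Unless the sentence names something else, read every energy as electronic energy at ωB97M-V/def2-TZVP on geometries from B3LYP-D3(BJ)/def2-SVP in the gas phase and every barrier as measured from the separated molecules. The blind forecast that the methyl member would have the lower barrier does not hold: the barrier in electronic energy above the separated molecules at ωB97M-V/def2-TZVP//B3LYP-D3(BJ)/def2-SVP in the gas phase for the methyl member, 24.2 kcal/mol, is higher than that for the trifluoromethyl member, 21.3 kcal/mol. For the size of the difference, the blind forecast of 3.5 kcal/mol for the gap by which the methyl member would lie below the other, both barriers taken in electronic energy above the separated molecules at ωB97M-V/def2-TZVP//B3LYP-D3(BJ)/def2-SVP in the gas phase, came out 6.4 kcal/mol too large. Set against each other, the barrier in electronic energy above the separated molecules at ωB97M-V/def2-TZVP//B3LYP-D3(BJ)/def2-SVP in the gas phase of the trifluoromethyl member lies 2.9 kcal/mol below that of the methyl member.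

The two transition states come next. By bond order is meant the Wiberg bond order in the IAO basis, by charge the IAO charge, at B3LYP-D3(BJ)/def2-SVP. Along the path, the transition state is central in both members. C7 is the atom next to C5 that takes a new bond. The question opens at C7-O9. In the calculation, C7-O9 at the transition state of the trifluoromethyl member, 1.96 Å, is shorter than that bond at the transition state of the methyl member, 2.09 Å. At the other end of the diene, C4-C1 at the transition state of the trifluoromethyl member, 2.07 Å, is longer than that bond at the transition state of the methyl member, 2.01 Å. At the transition state of the methyl member, C7-O9 is less advanced than C4-C1. On the oxygen, the charge on O9 at the transition state of the methyl member, -0.46 e, is more negative than that at the transition state of the trifluoromethyl member, -0.43 e. Where the reacting carbons are concerned, the two members are about the same in the charge on C4, the charge on C7 and the charge on C1, all at the transition state. At the end of the step, the reaction energy in electronic energy between the separate, relaxed molecules of the two sides at ωB97M-V/def2-TZVP//B3LYP-D3(BJ)/def2-SVP in the gas phase for the trifluoromethyl member, -31.4 kcal/mol, is lower than that for the methyl member, -29.9 kcal/mol.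

Does the barrier go along with the C7-O9 distance at the transition state?

In this pair the lower barrier in electronic energy above the separated molecules at ωB97M-V/def2-TZVP//B3LYP-D3(BJ)/def2-SVP in the gas phase goes with the shorter C7-O9 distance at the transition state.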